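Read the groups on the reacting atoms straight off the drawing: `COC(=O)[c:11]1[n:4][n:2][cH:9][n:1][n:10]1.COB(OC)[C:7]#[CH:8]>>COB(OC)[C:7]1=[CH:8][C@@:11]2(C(=O)OC)[N:4]=[N:2][C@@H:9]1[N:1]=[N:10]2`. As drawn, from left to right, this step is a Diels-Alder reaction of an azine with an alkyne. The azine, `COC(=O)[c:11]1[n:4][n:2][cH:9][n:1][n:10]1`, is a tetrazine: a six-membered ring of two carbons and four nitrogens, in the order C11, N4, N2, C9, N1, N10. C11 carries a methyl ester group and C9 a hydrogen. The alkyne, `[CH:8]#[C:7]B(OC)OC`, has a dimethoxyboryl group on C7 and a hydrogen on C8. Two bonds form: C11-C8 forms between the ester-bearing carbon and the hydrogen-bearing alkyne carbon, and C9-C7 forms between the hydrogen-bearing ring carbon and the boron-bearing alkyne carbon. In the product, `COB(OC)[C:7]1=[CH:8][C@:11]2(C(=O)OC)[N:10]=[N:1][C@H:9]1[N:2]=[N:4]2`, C11 and C9 each hold four single bonds. C11-N4, C11-N10, N1-C9 and N2-C9 each drops to a single bond, while N4-N2 and N10-N1 each rises to a double bond. C8-C7, triple in the alkyne, is a double bond in the product. The product is bicyclic, with C11 and C9 as bridgeheads and three two-atom links between them: C8 and C7, N4 and N2, N10 and N1. Any two of these links, with the bridgeheads, make a six-membered ring. A barrier is counted from the separated molecules; nothing was optimised in a solvent model: the gas-phase geometries are kept, and the energy in such a model is computed on them as they are; barriers are told in electronic energy, at B3LYP-D3(BJ)/def2-SVP. For this step the calculation gives a barrier of 12.3 kcal/mol in a conductor-like polarizable continuum model of acetonitrile and of 13.8 kcal/mol in the SMD (solvation model based on density) continuum model of acetonitrile, a shift of +1.5 kcal/mol with the change of model. In the class as counted, 57 steps, a median shift of +2.0 kcal/mol is found, and a span of +1.4 kcal/mol to +2.5 kcal/mol for eight of ten; this step, itself counted, lies within that span. Should a further step of the class come up, the estimate of the barrier in the SMD model of acetonitrile is the value in the conductor-like model of acetonitrile plus 2.0 kcal/mol, in most cases within 0.6 kcal/mol, the farthest that the span runs from its median; the margin speaks of the shift alone and leaves open whether either model is right. Worked through for this step, 12.3 kcal/mol plus 2.0 kcal/mol equals 14.3 kcal/mol, while the SMD model of acetonitrile gives 13.8 kcal/mol, and that leaves 0.5 kcal/mol, inside the margin; with nothing added the gap would be 1.5 kcal/mol.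

How often such an estimate holds was counted on some computed cases of the class; for further cases it may hold less often.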